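Let us begin with what the forecaster could see, and what it could not. It had the structures, the bonds that change, the level and the medium; it had no number from the calculation. We put on the board what it had: `C[C:4]#[N+:7][CH2-:9].C[C:3]#[C:6]c1ccc(Br)cc1>>C[C:4]1=[N:7][CH2:9][C:3](C)=[C:6]1c1ccc(Br)cc1`. The step drawn here, read from left to right, is a 1,3-dipolar cycloaddition of a nitrile ylide to an alkyne. Partner A is `[CH2-:9][N+:7]#[C:4]C`, which bears C4, N7 and C9, and partner B is `C[C:3]#[C:6]c1ccc(Br)cc1`, which bears C3 and C6.

Reading the drawing, we find a methyl group on C4, and C4 is joined to N7, which is joined to the methylene carbon C9. N7 bears a formal positive charge and C9 a formal negative one. In the other molecule a triple bond joins C3 and C6; C3 bears a methyl group and C6 bears the para-bromophenyl ring. Two bonds form, C4-C6 and C9-C3. The product as drawn holds a five-membered ring with one carbon-nitrogen double bond and one carbon-carbon double bond.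

The forecaster reasoned that the dipole is strongly polarized, with C9 as its nucleophilic end, but this premise is probably mistaken: in a simple nitrile ylide the nitrile carbon, here C4, is usually the more nucleophilic. It reasoned that C3 should be the partner of C9. The forecaster argued that the aryl ring on C6 would leave C3 best suited to receive attack from that end. From the same premise it reasoned that so polarized a dipole should make C9-C3 the tighter bond at the transition state, and that C4-C6 should lag behind it. The forecaster judged that both forming bonds would still be long compared with their lengths in the product, so it expected an early transition state. The forecaster thought the reactivity of this dipole should count for more than the methyl on the alkyne in setting the barrier.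

Now we turn to the calculation. The optimised structure between the two ends has a single imaginary frequency of 325i cm-1, and the path has a single stage. Both new bonds take part in that motion. C4-C6 makes up 28% of the stretching of the two forming bonds in the imaginary mode, and C9-C3 makes up 72% of the stretching of the two forming bonds in the imaginary mode.

Next we take the ruler to the forming bonds. The optimised structure has C4-C6 at 2.48 Å at the transition state; the forecast of 2.55 Å for C4-C6 is 0.07 Å longer than the calculated value and counts as a hit. For the second new bond we write down C9-C3 at 2.46 Å; the forecast of 2.15 Å for C9-C3 is 0.31 Å shorter than the calculated value. C4-C6 at the transition state, 2.48 Å, and C9-C3, 2.46 Å, are about the same. The finished ring has C4-C6 at 1.49 Å at the product end of the path and C9-C3 at 1.51 Å.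

How far have the bonds come? By bond order is meant the Wiberg bond order in the IAO basis, by charge the IAO charge, at B3LYP-D3(BJ)/def2-SVP. The calculation has C4-C6 with a bond order of 0.16 at the transition state and C9-C3 with a bond order of 0.22. Among the bonds already present in the partners we note C6-C3 with a bond order of 2.52 and C9-N7 with a bond order of 1.41. C4-C6 has made 15% of its change in bond order, and C9-C3 has made 22% of its change in bond order. On average the two forming bonds stand at 18% of their change in bond order. On where this structure stands along the path, the blind forecast that the transition state would be early holds: this is an early transition state.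

Before we write any energy on the board, we fix the convention. Unless something else is named, an energy here is an electronic energy at B3LYP-D3(BJ)/def2-TZVP on geometries from B3LYP-D3(BJ)/def2-SVP in the gas phase, and a barrier is counted from the complex of the two partners. We start with the frontier orbitals. Partner A has the HOMO of partner A at -5.3 eV at B3LYP-D3(BJ)/def2-SVP and the LUMO of partner A at -0.1 eV at B3LYP-D3(BJ)/def2-SVP. Partner B has the HOMO of partner B at -6.2 eV at B3LYP-D3(BJ)/def2-SVP and the LUMO of partner B at -1.2 eV at B3LYP-D3(BJ)/def2-SVP. The gap from the HOMO of partner A to the LUMO of partner B at B3LYP-D3(BJ)/def2-SVP, 4.2 eV, is smaller than the gap from the HOMO of partner B to the LUMO of partner A at B3LYP-D3(BJ)/def2-SVP, 6.1 eV. Between the two partners, partner A has given up 0.16 e of charge at the transition state, and partner B has taken up 0.16 e of charge at the transition state.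

Across the whole step the calculation has a reaction energy in electronic energy between the minima at the two ends of the path at B3LYP-D3(BJ)/def2-TZVP//B3LYP-D3(BJ)/def2-SVP in the gas phase that comes to -79.7 kcal/mol. That leaves the height of the climb. The barrier in electronic energy above the complex of the two partners in the gas phase, always with the saddle point and the minima on both sides as optimised at B3LYP-D3(BJ)/def2-SVP, comes to 12.5 kcal/mol at B3LYP-D3(BJ)/def2-SVP, 12.5 kcal/mol at B3LYP/6-31G(d), 12.5 kcal/mol at M06-2X/6-31G(d), 13.8 kcal/mol at M06-2X/def2-TZVP and 13.1 kcal/mol at B3LYP-D3(BJ)/def2-TZVP. The blind forecast of 10.0 kcal/mol for the barrier in electronic energy above the complex of the two partners at B3LYP-D3(BJ)/def2-TZVP//B3LYP-D3(BJ)/def2-SVP in the gas phase lies 3.1 kcal/mol under the calculated value. This step's reaction energy is better taken from ωB97M-V/def2-TZVP, which on the same geometries gives -90.1 kcal/mol.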